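`CC(=O)O[C:1]1=[C:6](C)[CH2:8]C[CH2:7]1>>CC(=O)O[C:1]1=[CH:7]C[CH:8]=[C:6]1C.[H][H]`

`CC(=O)N(C)[C:1]1=[C:6](C)[CH2:8]C[CH2:7]1>>CC(=O)N(C)[C:1]1=[CH:7]C[CH:8]=[C:6]1C.[H][H]`

The pair shown is made of two reactions of a single class: each time, from left to right as drawn, a loss of dihydrogen from a five-membered ring (a 1,4-elimination across the ring).

One group is swapped between the two drawings: the acetoxy member carries an acetoxy group, bound through its oxygen, on C1, and the acetyl(methyl)amino member carries an acetyl(methyl)amino group, bound through its nitrogen, on that same ring carbon. On the left-hand side of each reaction stands one molecule, a five-membered ring with its double bond between C1 and C6 and with two hydrogens each on C7 and C8. On the right-hand side stand two molecules: the ring, now with two double bonds, and dihydrogen. The bond changes are the same for both members. H8 and H7 are joined in the new H8-H7 bond of the dihydrogen. H8-C8 breaks and C7-H7 breaks, leaving one hydrogen on each of those carbons. C8-C6 rises to a double bond, C1-C7 rises to a double bond, and C6-C1 drops to a single bond. On each side the swapped group stands on C1, an atom whose bonds to C6 and C7 both change. It is next to C7, which gives up H7. C6 stands between it and C8, which gives up H8.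

Reaction energies are ranked with their signs, the more negative being the lower, and not ranked at 1.0 kcal/mol or less apart; structures are not part of the comparison: reactants and products are the gas-phase ones in both media; for both members the reaction energy is taken between the separate, relaxed molecules of the two sides, right-hand side less left-hand side; only the medium changes; the reaction energies stay electronic and at B3LYP-D3(BJ)/def2-SVP. In the gas phase, 32.7 kcal/mol is computed as the reaction energy of the acetoxy member, 34.0 kcal/mol as that of the acetyl(methyl)amino member; the difference comes to 1.3 kcal/mol, and the lower value belongs to the acetoxy member. Taken in a conductor-like polarizable continuum model of acetonitrile, the reaction energy is 32.3 kcal/mol in the acetoxy member's case and 33.1 kcal/mol in the acetyl(methyl)amino member's; neither is named as the lower, since 0.8 kcal/mol is too close to call. Run the acetyl(methyl)amino member's reaction forwards and the acetoxy member's backwards, on paper: the energy of that exchange is the acetyl(methyl)amino member's reaction energy less the acetoxy member's. The step from the gas phase to the conductor-like model of acetonitrile changes the reaction energy of the acetoxy member by -0.4 kcal/mol and that of the acetyl(methyl)amino member by -0.9 kcal/mol; the difference between the two changes by 0.5 kcal/mol, from +1.3 kcal/mol to +0.8 kcal/mol. For 247 counted pairs from 215 reactions of the class, this change of medium shifts a reaction energy by 1.1 kcal/mol and the difference within a pair by 0.2 kcal/mol, median sizes; in eight pairs out of ten the difference changes by at most 0.4 kcal/mol; ranking is possible in the gas phase for 97 pairs: in the conductor-like model of acetonitrile the ranking comes out the same in 90, opposite in none, too close to call in 7; this pair was itself counted for the class. Given a further pair from this class, the difference in the conductor-like model of acetonitrile can be put equal to the one in the gas phase, a rule that is off by 0.4 kcal/mol or less eight times out of ten; of the 97 ranked pairs the ranking survives in 90; for a single reaction energy the median shift is 1.1 kcal/mol: at least twice a difference's 0.2 kcal/mol; agreement between the two settings is counted; the accuracy of the continuum model is a separate matter. Carried over unchanged, this pair's difference would be off by 0.5 kcal/mol, outside the 0.4 kcal/mol allowed; and a ranking is possible in the gas phase (the acetoxy member lower) but not in the conductor-like model of acetonitrile.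

How often such an estimate holds was counted on some computed cases of the class; for further cases it may hold less often.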